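`C=[C:5]([CH:9]=[N+:3]=[C-:8]C)[CH2:7]C`

Start with what the drawing gives you at the reacting atoms: C5 bears a methylene end through a double bond and an ethyl group through C7, while C8 bears a methyl group and a formal negative charge, next to N3 with its formal positive charge: `C=[C:5]([CH:9]=[N+:3]=[C-:8]C)[CH2:7]C>>C=[C:5]=[CH:9]/[N:3]=[C:8](/C)[CH2:7]C`.

The steps classed with this one are steps that start from one molecule, taken from a public data set and computed anew; they share one pattern of bonds with it: a carbon-carbon bond forms, a carbon-carbon bond breaks, a carbon-carbon single bond becomes a double bond and a carbon-nitrogen double bond becomes a single bond. Membership goes by the changing bonds and by which of them share an atom, not by what else the molecule bears; the largest member has 9 non-hydrogen atoms.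

What joins these atoms in the open chain? C9, which bears one hydrogen, has a single bond to C5 and a double bond to N3, and N3 has a further double bond to C8. Neither molecule holds a ring. Where does the ethyl group go? Read along C5, C9, N3 and C8: the group moves from one end of this chain to the other, and C7 is the atom that changes partner. C7-C8 forms and C7-C5 breaks. C9-C5 rises to a double bond, and C9-N3 drops to a single bond. What is new in the product? The formal charges are gone, C5 now bears two double bonds, one to the methylene end and one to C9, and C8 now bears the ethyl group as well as its methyl group.

Electronic energies in the gas phase, barriers from the minimum at the reactant end of the path; both levels on geometries from B3LYP-D3(BJ)/def2-SVP. -1.7 kcal/mol: by so much this step's barrier moves from B3LYP/def2-SVP, 72.2 kcal/mol, to B3LYP-D3(BJ)/def2-SVP, 70.5 kcal/mol. The class's own record, 38 steps computed alike: a median move of -1.3 kcal/mol, eight of ten from -2.1 kcal/mol to -0.4 kcal/mol: this step lies inside that span. What carries over to a next step computed alike is the barrier at B3LYP/def2-SVP plus the class's median, with an allowance of 0.9 kcal/mol, as an estimate of the barrier at B3LYP-D3(BJ)/def2-SVP: of the steps counted, eight of ten or more bear that out. This step's own two misses: 1.7 kcal/mol with nothing added, 0.4 kcal/mol with the median added (70.9 kcal/mol against 70.5 kcal/mol); the second is within the allowance. The 38 steps counted include this step.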